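In `C[N:4]=[N+:5]=[N-:8].CCC/[CH:3]=[CH:1]\C>>CCC[C@@H:3]1[N:4](C)[N:5]=[N:8][C@@H:1]1C`, the bonds that have to be made are N4-C3 and N8-C1. No bond is drawn as breaking outright. N4, the nitrogen that carries the methyl group, is joined to C3, the alkene carbon with the propyl chain. N8, the terminal nitrogen, is joined to C1, the alkene carbon with the methyl group. C3-C1 drops to a single bond. N4-N5 drops to a single bond too. N5-N8 is drawn double on both sides, and the formal charges on N5 and N8 are gone from the drawn product. As drawn, from left to right, this step is a 1,3-dipolar cycloaddition of an azide to an alkene.

At the saddle point the reacting atoms N4, N5, N8, C1 and C3 form a ring of five atoms. That saddle point and the minima on both sides were optimised at B3LYP-D3(BJ)/def2-SVP, and every other level in this discussion is a single point on those geometries. Two such levels are at hand: B3LYP-D3(BJ)/def2-TZVP changes the basis set and keeps the rest, and ωB97X-D/def2-SVP changes the functional and keeps the basis set. How high is the barrier at the level of the geometry? What does each of the two other levels do to that number? And what separates the two sides of the step? What follows is electronic energy at B3LYP-D3(BJ)/def2-SVP in the gas phase, with each barrier counted from the separated molecules, wherever nothing else is named.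

The change of basis set comes up for inspection first. With B3LYP-D3(BJ)/def2-SVP as the reference, B3LYP-D3(BJ)/def2-TZVP//B3LYP-D3(BJ)/def2-SVP gives a barrier, counted from the separated molecules, that is 3.8 kcal/mol higher, in electronic energy in the gas phase. Now the change of functional, on those same geometries. With B3LYP-D3(BJ)/def2-SVP as the reference, ωB97X-D/def2-SVP//B3LYP-D3(BJ)/def2-SVP gives a barrier, counted from the separated molecules, that is 4.0 kcal/mol higher, in electronic energy in the gas phase. Both statements concern this one saddle point. With the shifts stated, the barriers themselves can be set out in the same order of levels, starting from the level of the geometry. On the geometries optimised at B3LYP-D3(BJ)/def2-SVP, the saddle point's and those of the minima on both sides, the barrier in electronic energy above the separated molecules in the gas phase comes to 14.4 kcal/mol at B3LYP-D3(BJ)/def2-SVP, 18.2 kcal/mol at B3LYP-D3(BJ)/def2-TZVP and 18.4 kcal/mol at ωB97X-D/def2-SVP.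

Now the two sides of the step. The calculation arrives at a reaction energy that comes to -29.0 kcal/mol between the separate, relaxed molecules of the two sides, in electronic energy at B3LYP-D3(BJ)/def2-SVP in the gas phase. Next comes a reaction energy that comes to -22.9 kcal/mol between the separate, relaxed molecules of the two sides, in electronic energy at B3LYP-D3(BJ)/def2-TZVP//B3LYP-D3(BJ)/def2-SVP in the gas phase. The third entry is a reaction energy that comes to -36.2 kcal/mol between the separate, relaxed molecules of the two sides, in electronic energy at ωB97X-D/def2-SVP//B3LYP-D3(BJ)/def2-SVP in the gas phase. Outside that comparison, ωB97M-V/def2-TZVP, which benchmarks usually find more accurate, gives this step a barrier of 20.4 kcal/mol and a reaction energy of -33.3 kcal/mol on the same geometries.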